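`Nc1ccc(C(=O)Nc2ccc(NC(=O)Nc3cc(S(=O)(=O)O)[c:8]([NH:2][C:1](=[O:3])[c:5]4ccc(N)c[cH:4]4)[cH:7]c3)cc2S(=O)(=O)O)cc1` You asked what moves in this long chain, and the answer sits near its far end. Start at the left, with the amino group on a benzene ring. Opposite it, a carbonyl leads through an amide nitrogen to a second benzene ring, which carries a sulfonic acid on the carbon next to the one holding that nitrogen. Across this ring a urea links to a third benzene ring. That ring holds C8, with a sulfonic acid on one neighbouring carbon and C7 on the other. From C8 we step to N2, which bears H2 and joins C1. C1 carries O3 and C5, and C5 belongs to a last benzene ring, with C4 beside it and an amino group opposite it. The motion is a rotation around the bond from carbon to nitrogen in an N-aryl amide. The ring at C8 sits on the nitrogen end of that bond, and the ring at C5 sits on the carbon end. Energies and coordinates rest on a neural network potential named OrbMol v2. The drawing leaves some questions open. Which atom faces O3 at each end? What shape does the top take? Does N2 stay in one plane? Do the neighbouring rings join in? How high is the climb?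

At the outset C8 stands on the side of O3, and at the finish H2 does. The torsion angle O3-C1-N2-C8 goes from about -5° through -68° at the top to about -155°. At the top the torsion O3-C1-N2-H2 comes to 72°; it is about 175° at the outset and about 15° at the finish. At the top C8 and H2 straddle the carbonyl plane and lean toward O3. C1-N2 runs from 1.38 Å at the outset to 1.45 Å at the top and to 1.39 Å at the finish. The total of the bond angles around N2 moves from 360° through about 350° at the top to 359°. C1-C5 measures 1.47 Å at the top, against 1.49 Å at the outset and 1.49 Å at the finish. C5-C1 turns as well on the way, and the group joined through N2-C8 turns as well. The tilt about C5-C1, counted from flat, is about 15° at the outset, about 0° at the top and about 35° at the finish. The tilt about N2-C8, counted from flat, goes from about 25° at the outset to about 15° at the top and to about 35° at the finish.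

Barriers count from the starting minimum, as gas-phase electronic energy, unless said otherwise. The path crosses a saddle point 13.0 kcal/mol above the start in electronic energy and carries a free energy barrier of 12.4 kcal/mol at 298 K (low modes after Grimme). The barrier rests on one initial conformer. The second minimum sits 5.2 kcal/mol above the first in electronic energy. From there the molecule faces a barrier of 7.8 kcal/mol in electronic energy for the way back. Just one of the two paths over the top was computed. The free energy of the step at 298 K comes to 4.9 kcal/mol. The potential imitates ωB97M-V in def2-TZVPD.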